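`N#CC[C@@H:7]1[CH2:10][C@H:3]2[CH:9]=[CH:6][C@@H:11]1[CH:8]=[CH:5]2>>N#CC[CH:7]=[CH2:10].[cH:3]1[cH:9][cH:6][cH:11][cH:8][cH:5]1`

`N#Cc1cccc([C@H:7]2[CH2:10][C@@H:3]3[CH:9]=[CH:6][C@H:11]2[CH:8]=[CH:5]3)c1>>N#Cc1cccc([CH:7]=[CH2:10])c1.[cH:3]1[cH:9][cH:6][cH:11][cH:8][cH:5]1`

Each of the two reactions drawn here, read from left to right, is a retro-Diels-Alder loss of an alkene from a bicyclooctadiene to an arene.

The single change between the two structures is the group on C7: the cyanomethyl member carries a methylene bonded to a cyano group there, and the 3-cyanophenyl member carries a benzene ring whose cyano group stands meta to the ring's bond to C7. The rest of each reactant is one bicyclic skeleton. Its bridgeheads are C3 and C11, and three two-carbon bridges join them: C10 and C7, joined by a single bond; C9 and C6, joined by a double bond; and C5 and C8, also joined by a double bond.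

In both reactions, C3-C10 breaks and C11-C7 breaks, and no bond is made between two atoms that start unbonded. C7-C10 rises to a double bond. The six carbons C3, C9, C6, C11, C8 and C5 make up the ring of the arene: C3-C9, C3-C5, C6-C11 and C11-C8 gain double-bond character, and C9-C6 and C8-C5, drawn double in the reactant, become ring bonds of the benzene. The varied group sits directly on a reacting atom, C7, and its own atoms take part in none of the drawn bond changes. The products are benzene, identical for both members, and an alkene made up of C7 and C10, with C10 as its methylene end and the varied group still on C7.

The two barriers have the same kind of zero: the reactant at its lowest located minimum; the energies in both media rest on the geometries optimised in the gas phase; no lower barrier is named where the two lie within 1.0 kcal/mol; electronic energy and the level B3LYP-D3(BJ)/def2-SVP apply to every barrier here.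

The cyanomethyl member comes to a barrier of 28.6 kcal/mol in the gas phase, the 3-cyanophenyl member to one of 23.4 kcal/mol, a gap of 5.2 kcal/mol with the 3-cyanophenyl member as the lower.

For the cyanomethyl member the barrier in a conductor-like polarizable continuum model of acetonitrile is 28.5 kcal/mol, for the 3-cyanophenyl member it is 22.6 kcal/mol; the gap is 5.9 kcal/mol, and the lower barrier is the 3-cyanophenyl member's.

The change from the gas phase to the conductor-like model of acetonitrile moves the cyanomethyl member's barrier by -0.1 kcal/mol and the 3-cyanophenyl member's by -0.8 kcal/mol; the gap, the 3-cyanophenyl member's barrier less the cyanomethyl member's, goes from -5.2 kcal/mol to -5.9 kcal/mol: a move of 0.7 kcal/mol.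

With 130 pairs of 110 reactions of this class counted, by size, the median move is 0.6 kcal/mol for a barrier and 0.3 kcal/mol for a gap, and eight gaps of ten move by 0.8 kcal/mol or less; the order that is called in the gas phase, in 61 pairs, stands in the conductor-like model of acetonitrile in 59, is turned round in none and is too close to call in 2; this pair is one of those counted.

With a further pair of the class in view, the gap in the conductor-like model of acetonitrile is usually found within 0.8 kcal/mol of the gap in the gas phase; the barriers themselves move at least twice as far: 0.6 kcal/mol in the median against 0.3 kcal/mol; none of these numbers says how accurate the continuum model is.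

This pair's gap moves by 0.7 kcal/mol, within the allowance of 0.8 kcal/mol; the order of the two holds, with the 3-cyanophenyl member the lower in the gas phase as in the conductor-like model of acetonitrile.

How often such an estimate holds was counted on some computed cases of the class; for further cases it may hold less often.

B3LYP-D3(BJ)/def2-SVP puts the gas-phase barriers too low: on the same geometries ωB97M-V/def2-TZVP gives 35.6 kcal/mol for the cyanomethyl member and 31.7 kcal/mol for the 3-cyanophenyl member.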